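The bonds to make and break can be read from the labels in `C[C:6](=[CH2:4])[C-:5](c1ccccc1Cl)[N+:8](C)=[CH2:2]>>C[C:6]1=[C:5](c2ccccc2Cl)[N:8](C)[CH2:2][CH2:4]1`. The step drawn here, read from left to right, is a 1,5-electrocyclisation of a C-vinyl azomethine ylide. C2-C4 forms as the one new bond, and the drawing has no bond that breaks outright. The left side is an open-chain molecule carrying two formal charges: minus on C5 and plus on N8. C5 is joined to N8 and to C6, and it bears an ortho-chlorophenyl group. N8 bears a methyl group and is double-bonded to C2, a methylene end with two hydrogens. C6 bears a methyl group and is double-bonded to C4, a second methylene end with two hydrogens. These two methylene ends are the atoms to be joined. N8-C2 drops to a single bond. C6-C4 drops to a single bond. C5-C6 rises to a double bond. The right side is a neutral ring of five atoms, one nitrogen and four carbons. In that ring, C5 and C6 are the two alkene carbons, N8 links C5 to C2, and C4 links C2 to C6. All energies are electronic energies in the gas phase; by reaction energy is meant the difference between the reactant and the product, each at its lowest located minimum; the two levels differ in how the energy is computed, not in the structures: the geometries are those of B3LYP-D3(BJ)/def2-SVP. This step's reaction energy reads -45.1 kcal/mol at M06-2X/def2-TZVP and -49.1 kcal/mol at ωB97M-V/def2-TZVP, a shift of -4.0 kcal/mol. Among the 169 steps counted for this class, the shift has a median of -3.5 kcal/mol, eight of ten from -4.4 kcal/mol to -2.1 kcal/mol; among those counted, this step lies inside that span. On a further step of the class, the estimate of the reaction energy at ωB97M-V/def2-TZVP is the value at M06-2X/def2-TZVP less 3.5 kcal/mol, allowing 1.4 kcal/mol, as far as that span reaches from the median; that margin is on the change of level alone. On this step: -45.1 kcal/mol less 3.5 kcal/mol gives -48.6 kcal/mol; the calculation at ωB97M-V/def2-TZVP has -49.1 kcal/mol; the difference, 0.5 kcal/mol, is inside the margin; taken over unchanged, the value at M06-2X/def2-TZVP would lie 4.0 kcal/mol from the one at ωB97M-V/def2-TZVP.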